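`CCO[C:5]1=[C:1](C)[C@H:7]2CC[C@@H:9]1[C:4]2=[O:8]>>CCO[C:5]1=[CH:9]CC[CH:7]=[C:1]1C.[C-:4]#[O+:8]`

`CC(=O)[C:5]1=[C:1](C)[C@@H:7]2CC[C@H:9]1[C:4]2=[O:8]>>CC(=O)[C:5]1=[CH:9]CC[CH:7]=[C:1]1C.[C-:4]#[O+:8]`

The pair shown is made of two reactions of a single class: from left to right as drawn, a cheletropic loss of carbon monoxide from a cyclic ketone to a diene each time.

The single change between the two structures is the group on C5: an ethoxy group, bound through its oxygen, in the ethoxy member, and an acetyl group, bound through its carbonyl carbon, in the acetyl member. On the left-hand side of each reaction stands one bicyclic ketone: a six-membered ring of C5, C1, C7, two methylene carbons and C9, with a methyl group on C1, a double bond C1-C5, and the carbonyl carbon C4 bridging C7 and C9. On the right-hand side stand two molecules: a six-membered ring of those same ring atoms, and carbon monoxide, made of C4 and O8. Two bonds break, C7-C4 and C9-C4. C1-C5 drops to a single bond. C7-C1 and C5-C9 each rise to a double bond, and these two make up the diene of the right-hand side. C4-O8, a double bond on the left, is a triple bond on the right. The group therefore sits on an atom whose bonds change. On the left-hand side C5 is next to C9, one end of a breaking bond, and two bonds from C4. On the right-hand side C5 is an inner carbon of the diene, between C9 and C1.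

Two reaction energies within 1.0 kcal/mol of each other are too close to call; otherwise the more negative one is named as the lower; for both members the reaction energy is taken between the separate, relaxed molecules of the two sides, right-hand side less left-hand side; reactants and products keep the structures optimised at B3LYP-D3(BJ)/def2-SVP, where their harmonic frequencies are computed as well; the reaction energies compared come from the single level B3LYP-D3(BJ)/def2-SVP, for the gas phase; the conditions behind a free energy are an ideal gas at 1 atm for each molecule, and 298.15 K; one molecule ends as two in both reactions: translation and rotation are gained at the cost of vibration, a gain of entropy that the free energy counts and the electronic energy does not.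

In electronic energy the reaction energy of the ethoxy member is 8.7 kcal/mol and that of the acetyl member 14.6 kcal/mol: a difference of 5.9 kcal/mol, and the ethoxy member lies lower.

In free energy the ethoxy member shows a reaction energy of -5.7 kcal/mol, the acetyl member one of -0.1 kcal/mol; the difference comes to 5.6 kcal/mol, and the lower value belongs to the ethoxy member.

Run the acetyl member's reaction forwards and the ethoxy member's backwards, on paper: the energy of that exchange is the acetyl member's reaction energy less the ethoxy member's.

The ethoxy member's reaction energy shifts by -14.4 kcal/mol between electronic energy and free energy; the acetyl member's shifts by -14.7 kcal/mol; the difference was +5.9 kcal/mol and becomes +5.6 kcal/mol: a change of 0.3 kcal/mol.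

For this class the count runs over 320 pairs, which draw on 264 reactions: a reaction energy shifts by 14.8 kcal/mol in the median, a difference by 0.3 kcal/mol (sizes only); eight in ten differences change by 0.7 kcal/mol at most; for the 192 pairs that can be ranked in electronic energy, the ranking in free energy is the same in 163, reversed in none and too close to call in 29; this pair is part of that count.

For a pair of the class that was not counted, take the difference as it stands in electronic energy and use that value in free energy: eight pairs out of ten stay within 0.7 kcal/mol; the ranking is kept in 163 of 192 ranked pairs; for a single reaction energy the median shift is 14.8 kcal/mol, two times the difference's 0.3 kcal/mol or more; the accuracy of the harmonic treatment is not what these counts test.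

For this pair the rule is off by 0.3 kcal/mol, a miss within the 0.7 kcal/mol that covers eight pairs in ten; in electronic energy as in free energy, the lower reaction energy belongs to the ethoxy member.

How often such an estimate holds was counted on some computed cases of the class; for further cases it may hold less often.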